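`O=c1o[cH:1][cH:7][cH:2][cH:3]1.C/[CH:6]=[CH:5]/Br`

I read the groups off the drawing. C3 sits right beside the ring carbonyl carbon. C1 carries the ring oxygen. C7 and C2 carry only hydrogen and link C1 to C3. The pyrone ring has six atoms, one of them oxygen. On the alkene, C5 carries the bromine and C6 carries the methyl group.

Here is the step as drawn: `O=c1o[cH:1][cH:7][cH:2][cH:3]1.C/[CH:6]=[CH:5]/Br>>C[C@@H:6]1[C@@H:3]2C(=O)O[C@@H:1]([CH:7]=[CH:2]2)[C@H:5]1Br`.

The step drawn here, read from left to right, is a Diels-Alder reaction of a 2-pyrone with an alkene.

Two bonds form: C3-C6 and C1-C5. C6-C5 drops to a single bond. C2-C7 rises to a double bond. C1 keeps the ring oxygen and C3 keeps the carbonyl carbon, so that group ends up as a bridge between C1 and C3. No bond is drawn as breaking. That much I can commit to from the structures alone.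

Now the forecaster's reasoning, made from the structures.

The forecaster mistook C3 for the electron-poor end of the ring carbons, which in this pyrone is C1. It thought that the bromine on C5 would push density onto C6. The forecaster concluded that the pyrone would be the electron-poorer partner. It expected C6 to approach C3 as the leading interaction. On that reasoning C3-C6 should change before C1-C5. The forecaster pictured both new bonds forming through a single transition state, on a path in one stage. It expected that transition state to be central. It judged that the pyrone would be a poor diene and that the alkene would be unactivated. It expected a barrier above that of an activated pair.

I turn to the calculation. One note for the numbers: unless something else is named, an energy here is an electronic energy at B3LYP-D3(BJ)/def2-SVP in the gas phase and a barrier is counted from the complex of the two partners. By bond order is meant the Wiberg bond order in the IAO basis.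

The bonds to look at are C3-C6 and C1-C5. The point at 25% of the stretch of the path in which the bonds change has an electronic energy at B3LYP-D3(BJ)/def2-SVP in the gas phase of 21.2 kcal/mol above the complex of the two partners, with 2.50 Å for C3-C6 (bond order 0.14), 2.36 Å for C1-C5 (0.17).

Where does the transition state lie? 45% of the stretch of the path in which the bonds change lies before the transition state.

The blind forecast that the transition state would be central does not hold: judged by how far the bond changes have come at the transition state, 39% on average (under 40% early, over 60% late), the transition state is early; the per cent of the stretch says where it lies on the way, which is another measure.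

Do C3-C6 and C1-C5 change together or one after the other? C3-C6 has made half of its change by 55% of the stretch of the path in which the bonds change. C1-C5 has made half of its change by 49% of that stretch.

As to the sequence, the blind forecast that C3-C6 would change before C1-C5 along the path has the numbers leaning against it: they put C1-C5 ahead, though not by enough on every measure for a firm call.

The forecast that the path would run in one stage holds: along the path the bonds change in one stage.

How high is the climb? The calculation gives a barrier that comes to 28.3 kcal/mol above the complex of the two partners, in electronic energy at ωB97M-V/def2-TZVP//B3LYP-D3(BJ)/def2-SVP in the gas phase. Next to it stands a barrier that comes to 25.8 kcal/mol above the complex of the two partners, in electronic energy at B3LYP-D3(BJ)/def2-SVP in the gas phase.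

The blind forecast of 27.0 kcal/mol for the barrier in electronic energy above the complex of the two partners at B3LYP-D3(BJ)/def2-SVP in the gas phase proved 1.2 kcal/mol too high, which counts as a hit.

I return to C3-C6 and C1-C5 on the descent. The point at 99% of the stretch of the path in which the bonds change has an electronic energy at B3LYP-D3(BJ)/def2-SVP in the gas phase of 8.9 kcal/mol below the complex of the two partners, with 1.75 Å for C3-C6 (bond order 0.86), 1.59 Å for C1-C5 (0.95).

From the point at 99% of that stretch the energy has 9.4 kcal/mol yet to fall to the minimum at the product end of the path. Last comes a -18.3 kcal/mol reaction energy between the minima at the two ends of the path, in electronic energy at B3LYP-D3(BJ)/def2-SVP in the gas phase.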